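Take the step as drawn, `Fc1c(F)c(F)c([C:3]#[CH:8])c(F)c1F.C1CO[BH:9]O1>>Fc1c(F)c(F)c([C:3](=[CH2:8])[B:9]2OCCO2)c(F)c1F`: the bonds C3-B9 and C8-H9 have to form, and B9-H9 has to break. As drawn, from left to right, this step is a hydroboration of an alkyne by a free monomeric borane, boron and hydrogen adding to one side over four centres. C3 carries the ring with five fluorines, C8 is the terminal carbon of the triple bond, and B9 holds H9 between two ring oxygens.

What has to be known before any number can be called the barrier? Which kind of energy is meant, counted from where, and at which level? And how high does the saddle point stand once those choices are made? What follows is electronic energy at ωB97M-V/def2-TZVP on geometries from B3LYP-D3(BJ)/def2-SVP in the gas phase, with each barrier counted from the separated molecules, wherever nothing else is named. The starting figure for this saddle point is a barrier of 36.5 kcal/mol in electronic energy above the separated molecules at ωB97M-V/def2-TZVP//B3LYP-D3(BJ)/def2-SVP in the gas phase.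

Does the zero point of the vibrations alter that figure? With zero-point energy included, the saddle point stands at a barrier of 36.3 kcal/mol in electronic energy with zero-point energy above the separated molecules at ωB97M-V/def2-TZVP//B3LYP-D3(BJ)/def2-SVP in the gas phase. The next question concerns enthalpy, and the calculation finds a barrier of 36.0 kcal/mol in enthalpy above the separated molecules at ωB97M-V/def2-TZVP//B3LYP-D3(BJ)/def2-SVP in the gas phase. What happens on the move to free energy? Here the saddle point stands at a barrier of 48.1 kcal/mol in free energy (harmonic, 1 atm) above the separated molecules at ωB97M-V/def2-TZVP//B3LYP-D3(BJ)/def2-SVP in the gas phase. At B3LYP-D3(BJ)/def2-SVP in the gas phase, free energy (harmonic, 1 atm) in place of electronic energy raises the barrier, counted from the separated molecules, by 11.6 kcal/mol.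

How are the soft vibrations handled? The treatment of low modes after Grimme gives each vibration an entropy between that of a harmonic oscillator and that of a free rotor, the closer to the rotor the softer the vibration, while zero-point energy and enthalpy stay harmonic. This treatment yields a barrier of 49.1 kcal/mol in free energy (low modes after Grimme, 1 atm) above the separated molecules at ωB97M-V/def2-TZVP//B3LYP-D3(BJ)/def2-SVP in the gas phase.

The standard state also has to be named. The harmonic treatment offers a barrier of 46.2 kcal/mol in free energy (harmonic, 1 M) above the separated molecules at ωB97M-V/def2-TZVP//B3LYP-D3(BJ)/def2-SVP in the gas phase. The low modes after Grimme offer a barrier of 47.2 kcal/mol in free energy (low modes after Grimme, 1 M) above the separated molecules at ωB97M-V/def2-TZVP//B3LYP-D3(BJ)/def2-SVP in the gas phase.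

What remains is the method itself: do the same geometries return the same figure under other levels? One set of structures, the saddle point and the minima on both sides as optimised at B3LYP-D3(BJ)/def2-SVP, gives a barrier in electronic energy above the separated molecules in the gas phase of 33.0 kcal/mol at B3LYP-D3(BJ)/def2-SVP, 37.3 kcal/mol at M06-2X/def2-TZVP, 26.0 kcal/mol at PBE0-D3(BJ)/def2-SVP, 31.3 kcal/mol at ωB97X-D/def2-SVP and 36.5 kcal/mol at ωB97M-V/def2-TZVP. How far does each one stand from the level of the geometry? In electronic energy in the gas phase, the change from B3LYP-D3(BJ)/def2-SVP to M06-2X/def2-TZVP//B3LYP-D3(BJ)/def2-SVP raises the barrier, counted from the separated molecules, by 4.3 kcal/mol. In electronic energy in the gas phase, the change from B3LYP-D3(BJ)/def2-SVP to PBE0-D3(BJ)/def2-SVP//B3LYP-D3(BJ)/def2-SVP lowers the barrier, counted from the separated molecules, by 7.0 kcal/mol. In electronic energy in the gas phase, the change from B3LYP-D3(BJ)/def2-SVP to ωB97X-D/def2-SVP//B3LYP-D3(BJ)/def2-SVP lowers the barrier, counted from the separated molecules, by 1.7 kcal/mol.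

Where does the step lead? The path ends with a reaction energy of -44.6 kcal/mol in electronic energy between the minima at the two ends of the path at B3LYP-D3(BJ)/def2-SVP in the gas phase. The same path carries a reaction energy of -44.9 kcal/mol in electronic energy between the minima at the two ends of the path at ωB97M-V/def2-TZVP//B3LYP-D3(BJ)/def2-SVP in the gas phase.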